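Student: What happens when `[CH2:6]=[O:2]` meets `C=[C:4]([O:9]C)ON`, and how high is the climb to `C=C(ON)OCOC`?

Tutor: Let us begin where a forecaster began who had only the drawn structures to look at. The forecaster thought of a four-centre exchange, in which a sigma bond would be traded against the pi bond of the carbonyl group across a small ring. It reasoned that the orbitals at the four corners could hardly all overlap well at once, so the exchange should be costly. The forecaster then argued that the substituents would soften this cost. C4 stands between two oxygen atoms, and the forecaster reasoned that it could carry positive charge while its bond to O9 loosens. It thought that the aminooxy group would help by donation. O9 was thought to be a fair nucleophile toward C6, and O2 was expected to turn nucleophilic as O9 pushes in. The forecaster concluded that the barrier should come out below that of a bare four-centre exchange. It also judged that the two sides should lie close in energy, since one carbon-oxygen bond of the acetal kind would replace another. From this the forecaster inferred a saddle point that would be central between the two sides. It expected both bonds at C4, the new one and the one to be given up, to be long and partial there.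

Now the structures themselves, read slowly. To fix the names, partner A is `[CH2:6]=[O:2]`, which bears O2 and C6, and partner B is `C=[C:4]([O:9]C)ON`, which bears C4 and O9. In the product the methylene carbon C6 stands between O2 and O9. C6-O9 forms and C4-O2 forms, while C4-O9 breaks. The carbon-carbon double bond at C4 is drawn the same on both sides, and the aminooxy group stays on C4. At the saddle point the reacting atoms C4, O2, C6 and O9 make a ring of four atoms.

Let us turn to the geometry, and start with the new bond at C4. The optimised saddle point has a C4-O2 distance of 1.97 Å at the transition state, against a C4-O2 distance of 1.37 Å at the product end of the path. The blind forecast of 1.95 Å for C4-O2 at the transition state came out 0.02 Å too short, which counts as a hit. The bond that C4 gives up comes next. It starts from a C4-O9 distance of 1.34 Å at the reactant end of the path and has reached a C4-O9 distance of 1.76 Å at the transition state. On this length, the forecast of 1.90 Å for C4-O9 came out 0.14 Å too long, which counts as a hit. The third side of the ring, between the methylene carbon and the methoxy oxygen, shows a C6-O9 distance of 1.52 Å.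

How far has each bond come? A word on the measures is needed here: the charges are IAO charges and the bond orders are of Wiberg's kind, in the IAO basis, at B3LYP-D3(BJ)/def2-SVP. By these measures C6-O9 stands at 75% of its change in bond order at the transition state, and C4-O2 stands at 33% of its change in bond order. For the bond being given up, C4-O9 stands at 55% of its change in bond order. Over all of them, on average the three forming and breaking bonds stand at 54% of their change in bond order. As to where the saddle point lies between the two sides, the blind forecast that the transition state would be central holds: the transition state is central.

What moves at the top of the path? The saddle point has a single imaginary frequency of 538i cm-1. In that motion, of the stretching of the three forming and breaking bonds in the imaginary mode, C4-O2 makes up 46%, and of the stretching of the three forming and breaking bonds in the imaginary mode, C4-O9 makes up 40%. Charge passes between the two molecules as well: partner A has taken up 0.21 e of charge at the transition state.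

That leaves your question about the height. The convention for the energies is this: barriers are counted from the separated molecules; unless something else is named they are given in electronic energy, in the gas phase, at ωB97M-V/def2-TZVP//B3LYP-D3(BJ)/def2-SVP. It helps to split the climb into what it costs to bend each molecule into its shape at the saddle point and what the two bent molecules get back from each other. In that split, the 23.3 kcal/mol of electronic energy to distort partner A, the 52.9 kcal/mol of electronic energy to distort partner B and the electronic interaction energy of -28.5 kcal/mol between them add up to the barrier of 47.7 kcal/mol in electronic energy above the separated molecules at B3LYP-D3(BJ)/def2-SVP in the gas phase. Between the two costs, the electronic distortion energy of partner B at B3LYP-D3(BJ)/def2-SVP in the gas phase, 52.9 kcal/mol, is larger than that of partner A, 23.3 kcal/mol. With the larger basis set, a second functional on the same geometries yields a 54.0 kcal/mol barrier in electronic energy above the separated molecules at M06-2X/def2-TZVP//B3LYP-D3(BJ)/def2-SVP in the gas phase. The height that answers your question is a 51.9 kcal/mol barrier in electronic energy above the separated molecules at ωB97M-V/def2-TZVP//B3LYP-D3(BJ)/def2-SVP in the gas phase. Against that number, the blind forecast of 36.0 kcal/mol for the barrier in electronic energy above the separated molecules at ωB97M-V/def2-TZVP//B3LYP-D3(BJ)/def2-SVP in the gas phase came out 15.9 kcal/mol too low.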